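`COC(=O)CS[C:5]([O:4][CH2:7][CH:3]=[CH2:1])=[S:2]`

The ring in which the bonds change holds six atoms at the saddle point, S2, C5, O4, C7, C3 and C1, and each of them carries its label in the reaction as drawn: `COC(=O)CS[C:5]([O:4][CH2:7][CH:3]=[CH2:1])=[S:2]>>COC(=O)CS[C:5](=[O:4])[S:2][CH2:1][CH:3]=[CH2:7]`. In the optimised saddle point this ring is a boat. Read from the left, the reactant has C5 bound to three atoms: S2 by a double bond, O4 by a single bond, and a second sulfur that carries the methylene of the methyl ester side chain. O4 carries the allyl chain, with C7 as its oxygen-bound methylene, C3 as its middle carbon and C1 as its terminal methylene. The drawing calls for one new bond and one lost bond: S2-C1 forms and O4-C7 breaks. The other ring bonds change their drawn order. C5-O4 rises to a double bond, S2-C5 drops to a single bond, C7-C3 rises to a double bond and C3-C1 drops to a single bond. The side chain with the ester group stands outside the ring and is drawn alike on both sides. As drawn, from left to right, this step is a [3,3] rearrangement of an O-allylic thiono compound to the S-allylic thiolo compound, drawn as one step.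

The saddle point and the minima on both sides were optimised at B3LYP-D3(BJ)/def2-SVP in the gas phase, and every other level in this account is a single point on those geometries. How high is the barrier at the geometry's own level? What does each single point give on those structures? What do the reaction energies come to, and how far does each barrier stand from the geometry's own value? The setting, unless another is named: electronic energy, B3LYP-D3(BJ)/def2-SVP, the gas phase, with a barrier measured from the reactant at its lowest located minimum.

The geometry's own level gives a barrier of 23.3 kcal/mol in electronic energy above the reactant at its lowest located minimum at B3LYP-D3(BJ)/def2-SVP in the gas phase. The next single point yields a barrier of 26.0 kcal/mol in electronic energy above the reactant at its lowest located minimum at B3LYP/6-31G(d)//B3LYP-D3(BJ)/def2-SVP in the gas phase. Another single point on those structures yields a barrier of 22.4 kcal/mol in electronic energy above the reactant at its lowest located minimum at B3LYP-D3(BJ)/6-31G(d)//B3LYP-D3(BJ)/def2-SVP in the gas phase. The remaining one gives a barrier of 29.6 kcal/mol in electronic energy above the reactant at its lowest located minimum at M06-2X/6-31G(d)//B3LYP-D3(BJ)/def2-SVP in the gas phase.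

Now the reaction energies, product against reactant. The geometry's own level gives a -12.9 kcal/mol reaction energy in electronic energy between the reactant and the product, each at its lowest located minimum at B3LYP-D3(BJ)/def2-SVP in the gas phase. The single points, in the order used for the barriers, start with a -12.9 kcal/mol reaction energy in electronic energy between the reactant and the product, each at its lowest located minimum at B3LYP/6-31G(d)//B3LYP-D3(BJ)/def2-SVP in the gas phase. Next stands a -12.4 kcal/mol reaction energy in electronic energy between the reactant and the product, each at its lowest located minimum at B3LYP-D3(BJ)/6-31G(d)//B3LYP-D3(BJ)/def2-SVP in the gas phase. The series closes with a -11.3 kcal/mol reaction energy in electronic energy between the reactant and the product, each at its lowest located minimum at M06-2X/6-31G(d)//B3LYP-D3(BJ)/def2-SVP in the gas phase.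

How far does each barrier stand from the geometry's own value? With B3LYP-D3(BJ)/def2-SVP as the reference, B3LYP/6-31G(d)//B3LYP-D3(BJ)/def2-SVP gives a barrier, counted from the reactant at its lowest located minimum, that is 2.7 kcal/mol higher, in electronic energy in the gas phase. For the next single point, with B3LYP-D3(BJ)/def2-SVP as the reference, B3LYP-D3(BJ)/6-31G(d)//B3LYP-D3(BJ)/def2-SVP moves the barrier, counted from the reactant at its lowest located minimum, by no more than 0.9 kcal/mol, in electronic energy in the gas phase: the two values count as about the same. For the remaining one, with B3LYP-D3(BJ)/def2-SVP as the reference, M06-2X/6-31G(d)//B3LYP-D3(BJ)/def2-SVP gives a barrier, counted from the reactant at its lowest located minimum, that is 6.3 kcal/mol higher, in electronic energy in the gas phase.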